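On seeing `n1cnc(c2c1n(C1CC1)nc2O[c:4]1ncc[c:1]([cH:7]1)[O:2][CH2:5][CH:3]=[CH2:8])N>>C1CC1n1c2ncnc(c2c(O[C:4]2[C@@H:7]([CH2:8][CH:3]=[CH2:5])[C:1](C=CN=2)=[O:2])n1)N`, the forecaster reasoned that the ring bearing O2 would give up its stabilisation, with a saturated C7 in the product. In kind, the step is a Claisen rearrangement of an allyl aryl ether.

How high should the barrier be? The forecaster reasoned that this loss would keep the barrier above that of a simple allyl vinyl ether. The forecaster expected a barrier close to that of the parent allyl phenyl ether.

What might the substituents do to that estimate? The forecaster reasoned that the ring nitrogen would make the ring electron-poor, and it thought that this would slightly favour the developing carbonyl at C1. The forecaster expected the bond from O2 to C5 to weaken as well, while it reasoned that C7 would be less nucleophilic. The aryloxy group on C4 should donate into C7 and help a little. The forecaster concluded that these effects would roughly cancel.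

How long should the two changing bonds be at the transition state? The forecaster pictured a dissociative transition state, with the allyl fragment between oxygen and carbon. The forecaster expected C5-O2 to stretch strongly. The forecaster reasoned that the ring carbon would give up its stabilisation reluctantly, so that C8-C7 should stay long. The forecaster also expected the electron-poor ring to support slightly greater cleavage than bond making, with the forming bond a bit longer than the breaking one.

Now the calculation. A neural network potential named OrbMol v2 gave both geometries and energies. Throughout, numbers mean gas-phase electronic energy, counted from the minimum on the reactant side, where nothing else is named.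

What is the energy of the step? Its overall balance is a reaction energy of 7.7 kcal/mol from the first minimum to the last. The step itself has a barrier that comes to 37.3 kcal/mol. The blind guess of 37.0 kcal/mol for the barrier lay 0.3 kcal/mol too low. The path started from one initial conformer.

How do the bonds stand at the saddle point? The Wiberg bond orders come from GFN2-xTB. The two bonds that form and break appear as C8-C7 with a bond order of 0.35 at the transition state and C5-O2 with a bond order of 0.34. Around the ring carbon C7, the calculation finds C1-C7 with a bond order of 1.21 and C4-C7 with a bond order of 1.20. At the oxygen, the same structure has O2-C1 with a bond order of 1.42. Within the allyl unit, it shows C3-C5 with a bond order of 1.47 and C8-C3 with a bond order of 1.47.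

What of the lengths? The carbon-oxygen bond that breaks comes next. The optimised structures give a C5-O2 distance of 1.43 Å in the path's first minimum and C5-O2 measuring 2.05 Å at the saddle. The forecast of 2.20 Å for C5-O2 ended up 0.15 Å too long.

The new carbon-carbon bond is the remaining question. The calculation gives C8-C7 of length 1.56 Å at the path's end and C8-C7 measuring 2.17 Å at the transition state. The guess of 2.30 Å for C8-C7 came out 0.13 Å too long. The potential imitates ωB97M-V/def2-TZVPD. One shift fitted to DFT on similar steps lowered the energy of the saddle point by three tenths of a kcal/mol.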